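Bonds to make in `CC(=O)[CH:2]=[N+:5]=[N-:1].COC(OC)[C:7](C)=[CH2:8]>>COC(OC)[C@@:7]1(C)[C@@H:2](C(C)=O)[N:5]=[N:1][CH2:8]1`: C2-C7 and N1-C8. Reading the left side, C2 is the diazo carbon that carries the carbonyl group, and N1 is the terminal nitrogen, bound to N5. On the alkene, C8 is the methylene end, and C7 carries a methyl group plus the carbon with the two methoxy groups. In the product, C2-N5 drops to a single bond and C7-C8 drops to a single bond. The product has a ring of five atoms: C7, C2, N5, N1, C8.

The step drawn here, read from left to right, is a 1,3-dipolar cycloaddition of a diazo compound to an alkene.

The saddle point and the minima on both sides were optimised at B3LYP-D3(BJ)/def2-SVP, and every other level here is a single point on those structures. At the saddle point the reacting atoms form a ring of five atoms, and the carbonyl group on C2 is s-trans.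

Open questions for later me: how high is this saddle point above the separated molecules at each level, what does the reaction energy come to at each, and how far apart do the levels land for this one saddle point?

Convention before any energy: the setting, unless another is named: electronic energy, B3LYP-D3(BJ)/def2-SVP, the gas phase, with a barrier measured from the separated molecules.

Barriers, then. The optimised structures come with a 12.1 kcal/mol barrier in electronic energy above the separated molecules at B3LYP-D3(BJ)/def2-SVP in the gas phase. The first single point brings a 13.4 kcal/mol barrier in electronic energy above the separated molecules at M06-2X/6-31G(d)//B3LYP-D3(BJ)/def2-SVP in the gas phase. The second single point brings a 20.1 kcal/mol barrier in electronic energy above the separated molecules at ωB97X-D/def2-TZVP//B3LYP-D3(BJ)/def2-SVP in the gas phase.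

Now the product end of the step, the ring `COC(OC)[C@]1(C)CN=N[C@@H]1C(C)=O` against the two reactants. The optimised structures come with a -27.7 kcal/mol reaction energy in electronic energy between the separate, relaxed molecules of the two sides at B3LYP-D3(BJ)/def2-SVP in the gas phase. The first single point brings a -36.3 kcal/mol reaction energy in electronic energy between the separate, relaxed molecules of the two sides at M06-2X/6-31G(d)//B3LYP-D3(BJ)/def2-SVP in the gas phase. The second single point brings a -29.3 kcal/mol reaction energy in electronic energy between the separate, relaxed molecules of the two sides at ωB97X-D/def2-TZVP//B3LYP-D3(BJ)/def2-SVP in the gas phase.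

Last item for these notes is the barrier shifts against the level of the optimisation, in the same order as above. For the first single point, in electronic energy in the gas phase, the change from B3LYP-D3(BJ)/def2-SVP to M06-2X/6-31G(d)//B3LYP-D3(BJ)/def2-SVP raises the barrier, counted from the separated molecules, by 1.3 kcal/mol. For the second single point, in electronic energy in the gas phase, the change from B3LYP-D3(BJ)/def2-SVP to ωB97X-D/def2-TZVP//B3LYP-D3(BJ)/def2-SVP raises the barrier, counted from the separated molecules, by 8.0 kcal/mol.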